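The question is which bonds change in the step `C[B:9](C)[C@H:8]1[CH:6]=[CH:5][CH:2]=[C:3]1c1c(F)c(F)c(F)c(F)c1F>>C[B:9](C)[C@@H:6]1[CH:8]=[C:3](c2c(F)c(F)c(F)c(F)c2F)[CH:2]=[CH:5]1` and what the calculation makes of its barrier. The reacting atom C8 carries the boron atom B9, with its two methyl groups, and one hydrogen. On one side of C8 stands C3, which carries the pentafluorophenyl group; on the other stands C6, which carries one hydrogen. The step drawn here, read from left to right, is a [1,5]-sigmatropic shift of a boryl group around a cyclopentadiene ring. The reactant is a cyclopentadiene, a ring of five carbon atoms. Of these carbons, C8 is the saturated one, and it is a stereocentre, with boron, hydrogen, C3 and C6 as its four different substituents. The double bonds of the ring are C6-C5 and C2-C3, and the single bond C5-C2 joins them. Boron is bound to three carbons on both sides of the step: its two methyl carbons and one ring carbon. B9-C8 breaks and B9-C6 forms, so the boron atom passes from C8 to its neighbour C6. The ring changes in the same step: C8-C3 rises to a double bond, C5-C2 rises to a double bond, C6-C5 drops to a single bond and C2-C3 drops to a single bond. No hydrogen moves, and the pentafluorophenyl group stays on C3. What is new in the product is the saturated carbon C6, which bears boron and hydrogen and is now the stereocentre, with C8 standing between C6 and C3. Gas phase, electronic energies, barriers from the reactant at its lowest located minimum; the geometries come from B3LYP-D3(BJ)/def2-SVP. 6.4 kcal/mol at B3LYP-D3(BJ)/def2-SVP, 4.9 kcal/mol at ωB97M-V/def2-TZVP: this step's barrier moves by -1.5 kcal/mol between the two. In its class, 44 steps computed alike, the same change comes to -1.2 kcal/mol in the median and to between -2.3 kcal/mol and -0.5 kcal/mol in eight of ten: this step lies inside that span. In eight of ten or more of these steps the class's median, added to the barrier at B3LYP-D3(BJ)/def2-SVP, gave the barrier at ωB97M-V/def2-TZVP to within 1.1 kcal/mol: on a next step of the class computed alike allow for that much. This step's own sum, 5.2 kcal/mol, misses its barrier at ωB97M-V/def2-TZVP by 0.3 kcal/mol: within the allowance; taken as it is, the barrier at B3LYP-D3(BJ)/def2-SVP misses that at ωB97M-V/def2-TZVP by 1.5 kcal/mol; this step is one of the 44 steps counted.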